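`Fc1cccc(-c2ccccc2[C:10]2=[CH:5][C:6](=[O:4])[C:9](=[O:7])[O:2]2)c1>>Fc1cccc(-c2ccccc2[C:10]([CH:5]=[C:6]=[O:4])=[O:2])c1.[C-:9]#[O+:7]`

`CC(C)c1ccccc1[C:10]1=[CH:5][C:6](=[O:4])[C:9](=[O:7])[O:2]1>>CC(C)c1ccccc1[C:10]([CH:5]=[C:6]=[O:4])=[O:2].[C-:9]#[O+:7]`

Each of the two reactions drawn here, read from left to right, is a loss of carbon monoxide from a furan-2,3-dione to an alpha-oxoketene.

Both reactions share one core: a five-membered ring of four carbon atoms and one oxygen atom. Going round this ring from the oxygen O2, the atoms are C10, C5, C6 and C9. C10 and C5 are joined by a double bond, and C5 carries a hydrogen atom. C6 bears the carbonyl oxygen O4, and C9 bears the carbonyl oxygen O7. In both reactions two bonds break, O2-C9 and C9-C6, and no bond forms between atoms that start apart. C9 leaves with O7 as carbon monoxide, and C9-O7 rises to a triple bond. The ring opens to a chain: O2-C10 rises to a double bond, C5-C10 drops to a single bond, and C6-C5 rises to a double bond. In the organic product, C10 is a ketone carbon bearing O2, and C5 links it to the ketene unit of C6 and O4. Each reactant has a benzene ring bonded to C10, and the product keeps that bond. The one changed group stands on this benzene ring, on the carbon next to the one bonded to C10. In the 3-fluorophenyl member it is a phenyl ring with fluorine at its meta position; in the isopropyl member it is an isopropyl group. Its point of attachment is an unlabelled carbon two bonds from C10, away from the atoms that change their bonds.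

The barriers are given in electronic energy, in the gas phase; the zero of both barriers is the reactant at its lowest located minimum; the geometries come from B3LYP-D3(BJ)/def2-SVP for both levels; at 1.0 kcal/mol or less a gap counts as too close to call.

The 3-fluorophenyl member comes to a barrier of 29.3 kcal/mol at B3LYP-D3(BJ)/def2-SVP, the isopropyl member to one of 28.0 kcal/mol; the isopropyl member's is the lower by 1.3 kcal/mol.

At B3LYP-D3(BJ)/def2-TZVP the barrier is 25.8 kcal/mol for the 3-fluorophenyl member and 25.0 kcal/mol for the isopropyl member: 0.8 kcal/mol apart, and so too close to call.

The change from B3LYP-D3(BJ)/def2-SVP to B3LYP-D3(BJ)/def2-TZVP moves the 3-fluorophenyl member's barrier by -3.5 kcal/mol and the isopropyl member's by -3.0 kcal/mol; with its sign, as the isopropyl member's barrier less the 3-fluorophenyl member's, the gap reads -1.3 kcal/mol and then -0.8 kcal/mol: a move of 0.5 kcal/mol.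

Across 345 counted pairs of 238 reactions in this class, by size, the median move is 3.4 kcal/mol for a barrier and 0.2 kcal/mol for a gap, and eight gaps of ten move by 0.7 kcal/mol or less; 196 of the pairs have a gap that is called at B3LYP-D3(BJ)/def2-SVP: at B3LYP-D3(BJ)/def2-TZVP the order is kept in 179 of these, turned round in none and too close to call in 17; this pair is one of those counted.

With a further pair of the class in view, the gap at B3LYP-D3(BJ)/def2-TZVP is usually found within 0.7 kcal/mol of the gap at B3LYP-D3(BJ)/def2-SVP; a barrier by itself moves by 3.4 kcal/mol in the median, at least twice as far as a gap (0.2 kcal/mol); what is counted is what the change of level does to a pair's gap, not the error of either level.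

With 0.5 kcal/mol, the move of this pair's gap lies within the allowance of 0.7 kcal/mol; the pair's order, called at B3LYP-D3(BJ)/def2-SVP, comes too close to call at B3LYP-D3(BJ)/def2-TZVP.

How often such an estimate holds was counted on some computed cases of the class; for further cases it may hold less often.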